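The ethyl member joins a six-membered cyclic nitrone to an alkyne: `C1CC[CH:9]=[N+:1]([O-:7])C1.CC[C:3]#[C:6]C>>CC[C:3]1=[C:6](C)[O:7][N:1]2CCCC[C@@H:9]21`. The methoxymethyl member differs at one place: `C1CC[CH:9]=[N+:1]([O-:7])C1.COC[C:3]#[C:6]C>>COC[C:3]1=[C:6](C)[O:7][N:1]2CCCC[C@H:9]21`. C9 is doubly bonded to N1, and N1 carries O7. On the alkyne, C6 bears a methyl group and C3 bears the group that varies. C9-C3 and O7-C6 form, C9-N1 drops to a single bond, and C3-C6 drops to a double bond. The varied group therefore sits directly on an atom that gains a bond. Both groups begin with a methylene on C3. The methoxymethyl group then has an ether oxygen where the ethyl group ends in a methyl.

What should this change do to the barrier? The forecaster reasoned that the two groups would be nearly alike in size at C3. It reasoned that they would differ in electronics. The ethyl group should leave the alkyne a little less receptive to the nitrone. The forecaster expected the ether oxygen to pull electron density through the methylene and make C3 a slightly better acceptor toward C9. The forecaster judged that an effect passed through one methylene would stay modest, and that the methoxymethyl member would have the lower barrier.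

The setting, unless another is named: electronic energy, ωB97M-V/def2-TZVP//B3LYP-D3(BJ)/def2-SVP, the gas phase, with a barrier measured from the separated molecules. On the order of the two members, the blind forecast that the methoxymethyl member would have the lower barrier holds: the barrier in electronic energy above the separated molecules at ωB97M-V/def2-TZVP//B3LYP-D3(BJ)/def2-SVP in the gas phase for the methoxymethyl member, 9.4 kcal/mol, is lower than that for the ethyl member, 11.6 kcal/mol. The size of the gap comes next: the blind forecast of 1.2 kcal/mol for the gap by which the methoxymethyl member would lie below the other, both barriers taken in electronic energy above the separated molecules at ωB97M-V/def2-TZVP//B3LYP-D3(BJ)/def2-SVP in the gas phase, came out 1.0 kcal/mol too small, which counts as a hit. In the calculation, the barrier in electronic energy above the separated molecules at ωB97M-V/def2-TZVP//B3LYP-D3(BJ)/def2-SVP in the gas phase of the methoxymethyl member lies 2.2 kcal/mol below that of the ethyl member.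

What do the two transition states look like? The reacting atoms C9, N1, O7, C6 and C3 form a ring of five atoms at each of them. The bond to ask about is C9-C3, on the carbon that bears the varied group, and then O7-C6 at the other alkyne carbon. Bond orders are Wiberg bond orders in the IAO basis, at B3LYP-D3(BJ)/def2-SVP. For these two bonds, the two members are about the same in the C9-C3 distance, the O7-C6 distance, the share of its change in bond order that C9-C3 has made and the share of its change in bond order that O7-C6 has made, all at the transition state. Within the methoxymethyl member, C9-C3 and O7-C6 are about equally far along at the transition state of the methoxymethyl member. Along the path as a whole, the transition state is early in both members.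

Where does the step end? In the calculation, the reaction energy in electronic energy between the separate, relaxed molecules of the two sides at ωB97M-V/def2-TZVP//B3LYP-D3(BJ)/def2-SVP in the gas phase for the methoxymethyl member, -49.9 kcal/mol, is lower than that for the ethyl member, -47.5 kcal/mol.

What do the two barriers come to with the method of the geometries? The barrier in electronic energy above the separated molecules at B3LYP-D3(BJ)/def2-SVP in the gas phase for the methoxymethyl member, 4.7 kcal/mol, is lower than that for the ethyl member, 6.8 kcal/mol.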